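`[H]/[N:7]=[CH:9]\C.C=[CH:4][CH2:2][NH2:1]`

Both reactions use the same imine, `[H]/[N:7]=[CH:9]\C`, with a methyl group on C9 and one hydrogen on N7. Its partner is an allylic amine: N1 carries H1 and is bonded to C2, and C2 is bonded to the vinyl carbon C4. In the hydrogen member the partner is `C=CCN`; in the vinyl member it is `C=CC(N)C=C`. The labelled reaction of the hydrogen member is `[H]/[N:7]=[CH:9]\C.C=[CH:4][CH2:2][NH2:1]>>[NH:1]=[CH2:2].C=[CH:4][CH:9](C)[NH2:7]`.

What is changed, and where does it sit? One hydrogen on C2 is replaced by a second vinyl group. C2 is itself a reacting atom: C2-C4 breaks, and C2-N1 rises to a double bond. In the product of the vinyl member the added group stands next to that new double bond, as in `[H]/N=C/C=C`.

Which bonds change between the two sides? C4-C9 forms and H1-N7 forms; C2-C4 breaks and N1-H1 breaks. C9-N7 drops to a single bond. The reacting atoms form a ring of six atoms at the saddle point in either member.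

How high are the two barriers? For the energies, what follows is electronic energy at B3LYP-D3/TZVP in the gas phase wherever nothing else is named, with each barrier counted from the separate reactants, each as the data set optimised it on its own. The energies are the RGD1 data set's own, at B3LYP-D3/TZVP; the set assigned each saddle point to its reaction with a trained classifier and reports no path followed from any of them at a DFT level; bond orders and charges are ours, at B3LYP-D3(BJ)/def2-SVP on the data set's geometries. In the calculation, going from the hydrogen member to the vinyl member lowers the barrier in electronic energy at B3LYP-D3/TZVP in the gas phase (above the separate reactants, each as the data set optimised it on its own) by 1.6 kcal/mol, from 56.7 kcal/mol to 55.1 kcal/mol.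

Where does each step come out in energy? On the two product sides, the reaction energy in electronic energy at B3LYP-D3/TZVP in the gas phase (between the molecules of the two sides, each as the data set optimised it on its own) for the vinyl member, -3.9 kcal/mol, is lower than that for the hydrogen member, 3.6 kcal/mol.

What do the two saddle points show? For the shares below, bond orders are Wiberg bond orders in the IAO basis, at B3LYP-D3(BJ)/def2-SVP on the data set's geometries. The changed group stands on C2. The bond to ask about next is C2-C4: the share of its change in bond order that C2-C4 has made at the transition state of the hydrogen member, 35%, is smaller than that at the transition state of the vinyl member, 59%.

How far has the other bond to C4 changed? For the new carbon-carbon bond, the share of its change in bond order that C4-C9 has made at the transition state of the hydrogen member, 49%, and the share of its change in bond order that C9-C4 has made at the transition state of the vinyl member, 53%, are about the same.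

What of the hydrogen H1 between the two nitrogens? On the side of N1, the share of its change in bond order that H1-N1 has made at the transition state of the vinyl member, 37%, is smaller than the share of its change in bond order that N1-H1 has made at the transition state of the hydrogen member, 71%. On the side of N7, the share of its change in bond order that H1-N7 has made at the transition state of the hydrogen member, 69%, is larger than the share of its change in bond order that N7-H1 has made at the transition state of the vinyl member, 35%.

How do the bonds stand against each other within each member? In the hydrogen member, N1-H1 is further along than C2-C4 at the transition state of the hydrogen member, and H1-N7 is further along than C2-C4 at the transition state of the hydrogen member. In the vinyl member, at the transition state of the vinyl member, H1-N1 is less advanced than C2-C4, and C9-C4 is further along than H1-N1 at the transition state of the vinyl member.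

How evenly do the four bonds change, and how far on average? On evenness, the synchronicity at the transition state of the hydrogen member, 0.83, and that at the transition state of the vinyl member, 0.85, are about the same. On the average, the mean share of their change in bond order that the four forming and breaking bonds have made at the transition state of the hydrogen member, 56%, is larger than that at the transition state of the vinyl member, 46%, and the transition state is central in both members.

Which share at the transition state goes along with the barrier in this pair?

In this pair the lower barrier in electronic energy at B3LYP-D3/TZVP in the gas phase goes with the larger share of its change in bond order that C2-C4 has made at the transition state.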